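I read a drawing like this from the reacting atoms outward: `CN(C)c1ccc2[nH]c(-c3c(Cl)ccc(N(C[CH:3]=[CH2:6])C(=O)c4ccc5c(c4)OCCO5)[c:2]3)nc2c1>>CN(C)c1ccc2[nH]c(-c3c(Cl)ccc4[c:2]3[C@@H:3]([CH2:6])CN4C(=O)c3ccc4c(c3)OCCO4)nc2c1`. C2 is the aryl carbon with the open valence. One ring neighbour of C2 carries the benzimidazole, and the other carries the amide nitrogen. Chlorine sits on the ring carbon next to the benzimidazole-bearing carbon. The amide nitrogen holds two groups besides the aryl ring: the aroyl carbonyl, with its dioxane-fused benzene ring, and the allyl chain. In that chain C3 is the inner alkene carbon, joined through a methylene to the nitrogen, and C6 is the terminal methylene.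

This is a five-membered ring closure by an aryl radical onto an allyl group. C3-C2 is the new bond. C6-C3 turns into a single bond, and the open valence stands on C6 in the product.

How far apart are C2 and C3 at the transition state? Has C6-C3 changed there from the alkene of the reactant? How high does the barrier lie, and where does the step finish?

Across the gap between the two carbons the calculation finds C3-C2 of length 2.34 Å in the transition structure, alongside C6-C3 measuring 1.34 Å in the transition state. Set beside these, the alkene shows C6-C3 of length 1.33 Å in the path's first minimum. The closed ring comes with C3-C2 of length 1.52 Å in the path's last minimum, alongside C6-C3 measuring 1.49 Å at the product end of the path.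

Now the energies. For these, barriers start from the minimum on the reactant side, as gas-phase electronic energy. The neural network potential OrbMol v2 supplied the structures and energies. The climb comes out as a barrier of 3.7 kcal/mol. The step as drawn closes with a reaction energy of -36.0 kcal/mol, between the two end minima. The path was followed from one initial conformer. The potential was fitted to ωB97M-V/def2-TZVPD.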